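Look first at what sits on the reacting atoms in `Cl[C:2]#[CH:7].C[B:5](C)[Cl:9]>>C[B:5](C)/[CH:7]=[C:2](/Cl)[Cl:9]`. On the left, C2 bears a chlorine atom and C7 a hydrogen, and the two carbons share a triple bond. B5 bears two methyl groups and Cl9. On the right, C2 holds two chlorine atoms, C7 holds B5 and its hydrogen, and the carbon-carbon link is drawn double. C7-B5 forms, C2-Cl9 forms and B5-Cl9 breaks.

As drawn, from left to right, this step is a haloboration of an alkyne, boron and the halogen adding to one side over four centres.

What has to be known here? How high is the saddle point on the way from one side to the other, and what exactly does anyone mean by that height? A number means little until its terms are fixed, so those come now. Throughout, energies are given in electronic energy at ωB97M-V/def2-TZVP//B3LYP-D3(BJ)/def2-SVP in the gas phase, unless something else is named, and a barrier is counted from the complex of the two partners.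

On those terms, the step has a barrier above the complex of the two partners, in electronic energy at ωB97M-V/def2-TZVP//B3LYP-D3(BJ)/def2-SVP in the gas phase that comes to 21.9 kcal/mol.

That figure treats the atoms as motionless, so what happens once vibration is admitted? Zero-point energy is the vibrational energy that a molecule keeps even at absolute zero. With that term included, the step has a barrier above the complex of the two partners, in electronic energy with zero-point energy at ωB97M-V/def2-TZVP//B3LYP-D3(BJ)/def2-SVP in the gas phase that comes to 22.1 kcal/mol.

What about heat content? The calculation places the step at a barrier above the complex of the two partners, in enthalpy at ωB97M-V/def2-TZVP//B3LYP-D3(BJ)/def2-SVP in the gas phase that comes to 20.8 kcal/mol.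

Free energy needs two further decisions: which standard state, and how the low modes are handled? Taking the harmonic treatment, the saddle point stands at a barrier above the complex of the two partners, in free energy (harmonic, 1 atm) at ωB97M-V/def2-TZVP//B3LYP-D3(BJ)/def2-SVP in the gas phase that comes to 25.5 kcal/mol.

Does the choice of standard state matter? The other choice gives a barrier above the complex of the two partners, in free energy (harmonic, 1 M) at ωB97M-V/def2-TZVP//B3LYP-D3(BJ)/def2-SVP in the gas phase that comes to 25.5 kcal/mol.

And the low modes? The treatment after Grimme yields a barrier above the complex of the two partners, in free energy (low modes after Grimme, 1 atm) at ωB97M-V/def2-TZVP//B3LYP-D3(BJ)/def2-SVP in the gas phase that comes to 24.1 kcal/mol.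

Paired with the other standard state, it yields a barrier above the complex of the two partners, in free energy (low modes after Grimme, 1 M) at ωB97M-V/def2-TZVP//B3LYP-D3(BJ)/def2-SVP in the gas phase that comes to 24.1 kcal/mol.

One question remains: where does the step lead?

The path has a reaction energy of -14.9 kcal/mol between the minima at the two ends of the path, in electronic energy at ωB97M-V/def2-TZVP//B3LYP-D3(BJ)/def2-SVP in the gas phase.

It also has a reaction energy of -17.1 kcal/mol between the minima at the two ends of the path, in electronic energy at B3LYP-D3(BJ)/def2-SVP in the gas phase.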